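`N#CC/[CH:5]=[CH:4]\[CH2:1][O:6][CH:2]=[CH2:3]>>N#CC[C@@H:5]([CH2:3][CH:2]=[O:6])[CH:4]=[CH2:1]`

`Clc1ccc(/[CH:5]=[CH:4]\[CH2:1][O:6][CH:2]=[CH2:3])cc1>>Clc1ccc([C@@H:5]([CH2:3][CH:2]=[O:6])[CH:4]=[CH2:1])cc1`

Read from left to right, both reactions drawn here are of one class: each is a Claisen-type [3,3]-sigmatropic rearrangement of an allyl vinyl or allyl aryl ether, sulfide or amine.

The same six-atom framework runs through the cyanomethyl member and the 4-chlorophenyl member alike. C3 and C2 form a vinyl group on the ether oxygen O6, O6 is bonded to the methylene carbon C1, and C1 is joined to C4, which has a double bond to C5. Each reactant is therefore an allyl vinyl ether. In both reactions, C3-C5 forms and O6-C1 breaks. In the same step, C3-C2 drops to a single bond, C4-C5 drops to a single bond, C2-O6 rises to a double bond and C1-C4 rises to a double bond. The one group that is changed sits directly on C5, an atom that gains a bond. In the cyanomethyl member it is a methylene carrying a cyano group; in the 4-chlorophenyl member it is a benzene ring with chlorine para to the point of attachment. Each product is an aldehyde: C2 and O6 form the carbonyl group, and the methylene C3 links C2 to C5. C5 is a stereocentre bearing a hydrogen, the changed group, C3 and C4, and C4 and C1 form a terminal vinyl group.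

The energies at both levels rest on the geometries optimised at B3LYP-D3(BJ)/def2-SVP; two barriers that lie 1.0 kcal/mol or less apart count as too close to call; the kind of energy and the medium stay the same throughout: electronic energy, in the gas phase; the zero of both barriers is the reactant at its lowest located minimum.

For the cyanomethyl member the barrier at M06-2X/def2-TZVP is 34.2 kcal/mol, for the 4-chlorophenyl member it is 37.4 kcal/mol; the gap is 3.2 kcal/mol, and the lower barrier is the cyanomethyl member's.

At ωB97M-V/def2-TZVP the barrier is 33.3 kcal/mol for the cyanomethyl member and 36.2 kcal/mol for the 4-chlorophenyl member: the cyanomethyl member has the lower one, by 2.9 kcal/mol.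

The change from M06-2X/def2-TZVP to ωB97M-V/def2-TZVP moves the cyanomethyl member's barrier by -0.9 kcal/mol and the 4-chlorophenyl member's by -1.2 kcal/mol; with its sign, as the 4-chlorophenyl member's barrier less the cyanomethyl member's, the gap reads +3.2 kcal/mol and then +2.9 kcal/mol: a move of 0.3 kcal/mol.

Among 1,459 counted pairs that 1,490 reactions of the class form, the sizes of the moves have these medians: 1.2 kcal/mol for a barrier, 0.2 kcal/mol for a gap; for eight of ten gaps the move is 0.4 kcal/mol or less; counted over the 820 pairs whose gap is called at M06-2X/def2-TZVP: the same order at ωB97M-V/def2-TZVP in 753, the other order in none, too close to call in 67; this pair is one of those counted.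

With a further pair of the class in view, take the gap at M06-2X/def2-TZVP as the estimate of the gap at ωB97M-V/def2-TZVP, usually to within 0.4 kcal/mol; a barrier by itself moves by 1.2 kcal/mol in the median, at least twice as far as a gap (0.2 kcal/mol); these numbers leave aside how near either level comes to the truth.

With 0.3 kcal/mol, the move of this pair's gap lies within the 0.4 kcal/mol that eight of ten keep; the cyanomethyl member has the lower barrier at M06-2X/def2-TZVP and at ωB97M-V/def2-TZVP alike: the order holds.

How often such an estimate holds was counted on some computed cases of the class; for further cases it may hold less often.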